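Can you walk me through `C[N:5](C)[CH:1](C)[N:6]=[C:9](N)N>>C[N:5](C)[C:9](N)(N)/[N:6]=[CH:1]/C`: which bonds change, and how high is the barrier of this step?

N5-C9 has to be made and C1-N5 has to be broken. A carbon-nitrogen bond forms, a carbon-nitrogen bond breaks, a carbon-nitrogen single bond becomes a double bond and a carbon-nitrogen double bond becomes a single bond: this step and the other members of its class, steps that start from one molecule, taken from a public data set and computed anew, share this pattern of bonds. The sorting looks at the changing bonds and at which of them share an atom, at nothing beyond in the molecule; the members hold up to 10 non-hydrogen atoms.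

Look at the reactant, `C[CH:1]([N:6]=[C:9](N)N)[N:5](C)C`, a guanidine. C9 carries two amino groups and a double bond to N6. N6 has a single bond to C1, and C1 bears a methyl group, a hydrogen and the dimethylamino nitrogen N5. N5 carries two methyl groups, and the path from N5 to C9 in the drawing runs through C1 and N6. Between the two carbons, the double bond changes place too: C9-N6 drops to a single bond and C1-N6 rises to a double bond. At the saddle point the reacting atoms C1, N5, C9 and N6 form a ring of four atoms. The product, `C/[CH:1]=[N:6]/[C:9](N)(N)[N:5](C)C`, is new in two places. C1 now bears the methyl group, the hydrogen and a double bond to N6. C9 now bears four nitrogens: its two amino groups, N5 and N6, all by single bonds.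

Geometries from B3LYP-D3(BJ)/def2-SVP; on them electronic energies in the gas phase, barriers from the minimum at the reactant end of the path. -1.6 kcal/mol: by so much this step's barrier moves from M06-2X/def2-TZVP, 59.9 kcal/mol, to ωB97M-V/def2-TZVP, 58.3 kcal/mol. The 116 steps of its class computed alike show -1.6 kcal/mol in the median for that change, eight of ten between -2.4 kcal/mol and -0.6 kcal/mol: this step lies inside that span. An estimate for a next step of the class computed alike: its barrier at M06-2X/def2-TZVP and the class's median on top, 1.0 kcal/mol either way, for the barrier at ωB97M-V/def2-TZVP; eight of ten or more of the counted steps bear that out. With nothing added this step's barriers at M06-2X/def2-TZVP and at ωB97M-V/def2-TZVP lie 1.6 kcal/mol apart; the class's median added gives a sum of 58.3 kcal/mol, 0.0 kcal/mol away: within the allowance. This step is itself among the 116 steps counted.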